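The bonds to be made and broken can be read from the labels in `CCc1cc[c:5]([O:2]/[C:4](C(F)(F)F)=[N:1]/C)cc1>>CCc1cc[c:5]([N:1](C)[C:4](C(F)(F)F)=[O:2])cc1`: C5-N1 forms and C5-O2 breaks. As drawn, from left to right, this step is a Chapman rearrangement.

The reactant is `CCc1cc[c:5]([O:2]/[C:4](=[N:1]/C)C(F)(F)F)cc1`, an aryl imidate. Its six-membered benzene ring bears an ethyl group, and directly opposite that group in the ring stands C5, the ring carbon that carries O2. O2 has two partners, C5 and C4, and thus forms the link between the ring and the imidate carbon. C4 has three partners in the drawing: O2, the carbon of a trifluoromethyl group, and N1, to which it is joined by a double bond. N1 has two partners, C4 and a methyl group, and no bond to the ring.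

The product is `CCc1cc[c:5]([N:1](C)[C:4](=[O:2])C(F)(F)F)cc1`, an amide of trifluoroacetic acid. N1 now has three partners, all joined by single bonds: the ring carbon C5, the methyl group and C4. O2 has a single partner, C4, and is the carbonyl oxygen of the amide. In the drawing, O2-C4 rises to a double bond and C4-N1 drops to a single bond. Neither structure bears a formal charge. Both sides contain the same atoms in the same numbers, so reactant and product are isomers.

All energies are electronic energies in the gas phase; one set of geometries, optimised at B3LYP-D3(BJ)/def2-SVP, serves both levels; a reaction energy is the difference between the reactant and the product, each at its lowest located minimum. This step's reaction energy is -20.3 kcal/mol at M06-2X/def2-TZVP and -22.0 kcal/mol at ωB97M-V/def2-TZVP: the reaction energy shifts by -1.7 kcal/mol. Over 151 counted steps of this class, the median shift is -1.2 kcal/mol and eight of ten fall between -1.7 kcal/mol and -0.7 kcal/mol; this step is among those counted and lies at the lower end of that span. On a further step of the class, its reaction energy at M06-2X/def2-TZVP less 1.2 kcal/mol stands for the one at ωB97M-V/def2-TZVP, allowing 0.5 kcal/mol (how far that span reaches from its median); it is the shift's spread that the margin measures: how near either level comes to the true value is another matter. Worked on this step, -20.3 kcal/mol less 1.2 kcal/mol makes -21.5 kcal/mol, where ωB97M-V/def2-TZVP gives -22.0 kcal/mol; the difference, 0.5 kcal/mol, is inside the margin.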